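`CS(=O)(=O)[N:5]=[N+:4]=[N-:9].CO/[CH:3]=[CH:7]/C#N`

The bonds we have to make are N5-C7 and N9-C3, and we can read them straight off the board: `CS(=O)(=O)[N:5]=[N+:4]=[N-:9].CO/[CH:3]=[CH:7]/C#N>>CO[C@@H:3]1[N:9]=[N:4][N:5](S(C)(=O)=O)[C@H:7]1C#N`. We break nothing outright, but N5-N4 drops to a single bond and C7-C3 drops to a single bond.

Let us walk around the drawing slowly. On the left stands the azide, a chain of three nitrogens, N5, N4 and N9, with the sulfonyl group on N5, a formal plus charge on N4 and a formal minus charge on N9. Beside it, the alkene carries a methoxy group on C3 and a cyano group on C7. On the right, each of those groups stays on its atom, and the two new bonds close a ring of five atoms: C3, N9, N4, N5 and C7.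

The step drawn here, read from left to right, is a 1,3-dipolar cycloaddition of an azide to an alkene.

Between these two sides we have one saddle point. It was optimised at B3LYP-D3(BJ)/def2-SVP, as were the minima on both sides, and there the reacting atoms form a ring of five atoms. Every other level on our board is a single point on those geometries. So let us put our questions up. How high does the saddle point stand above the separated azide and alkene? What does each of the other levels give for this same saddle point? And by how much do those values differ from the value at the geometry's own level?

What follows is electronic energy at B3LYP-D3(BJ)/def2-SVP in the gas phase, with each barrier counted from the separated molecules, wherever nothing else is named. Our opening entry for the saddle point is a 19.5 kcal/mol barrier at B3LYP-D3(BJ)/def2-SVP in the gas phase, in electronic energy, above the separated molecules. The next single point brings a 26.3 kcal/mol barrier at B3LYP/6-31G(d)//B3LYP-D3(BJ)/def2-SVP in the gas phase, in electronic energy, above the separated molecules. The remaining one brings a 19.6 kcal/mol barrier at PBE0-D3(BJ)/def2-SVP//B3LYP-D3(BJ)/def2-SVP in the gas phase, in electronic energy, above the separated molecules.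

Now we turn to the two ends of the step. Our opening entry here is a -14.9 kcal/mol reaction energy at B3LYP-D3(BJ)/def2-SVP in the gas phase, in electronic energy, between the separate, relaxed molecules of the two sides. The next single point brings a -7.8 kcal/mol reaction energy at B3LYP/6-31G(d)//B3LYP-D3(BJ)/def2-SVP in the gas phase, in electronic energy, between the separate, relaxed molecules of the two sides. The remaining one brings a -22.0 kcal/mol reaction energy at PBE0-D3(BJ)/def2-SVP//B3LYP-D3(BJ)/def2-SVP in the gas phase, in electronic energy, between the separate, relaxed molecules of the two sides.

That leaves the barriers, taken level by level in the same order. Set against B3LYP-D3(BJ)/def2-SVP, B3LYP/6-31G(d)//B3LYP-D3(BJ)/def2-SVP raises the barrier, counted from the separated molecules, by 6.8 kcal/mol; both barriers are in electronic energy in the gas phase. Set against B3LYP-D3(BJ)/def2-SVP, PBE0-D3(BJ)/def2-SVP//B3LYP-D3(BJ)/def2-SVP moves the barrier, counted from the separated molecules, by 0.1 kcal/mol: the two values count as about the same; both barriers are in electronic energy in the gas phase.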